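`C[N:3]([C:8]#N)[C@H:4](C)[N:5](C)N`

Four atoms make up the ring in which the bonds change at the saddle point, N3, C4, N5 and C8 in that order around it, in the reaction `C[N:3]([C:8]#N)[C@H:4](C)[N:5](C)N>>C/[N:3]=[CH:4]/C.C[N:5](N)[C:8]#N`. A carbon-nitrogen bond forms, two carbon-nitrogen bonds break and a carbon-nitrogen single bond becomes a double bond: this step and the other members of its class, steps that start from one molecule, taken from a public data set and computed anew, share this pattern of bonds. Membership goes by the changing bonds and by which of them share an atom, not by what else the molecule bears; the largest member has 10 non-hydrogen atoms. The reactant `C[C@H:4]([N:5](C)N)[N:3](C)[C:8]#N` is one open-chain molecule built on the stereocentre C4, which carries a hydrogen, a methyl group and the two nitrogens N3 and N5. N3 bears a methyl group and the cyano group, whose carbon is C8. N5 bears a methyl group and a terminal nitrogen with two hydrogens. N5-C8 forms, N3-C8 breaks, C4-N5 breaks, and C4-N3 rises to a double bond. The step turns one molecule into two. One product, `C/[CH:4]=[N:3]/C`, is an imine: C4 now bears its hydrogen, its methyl group and a double bond to N3, with the methyl groups on C4 and N3 drawn trans across that bond, and C4 is no longer a stereocentre. The other product, `C[N:5](N)[C:8]#N`, holds the new N5-C8 bond: N5 now bears the cyano group as well as its methyl group and the terminal nitrogen. Both barriers count from the minimum at the reactant end of the path, at B3LYP-D3(BJ)/def2-SVP in the gas phase, with geometries and harmonic frequencies of that level; in this class one molecule passes through the saddle point. No vibration is ever at rest; what all of them keep at absolute zero is the zero-point energy, and its change enters the barrier. This step's barrier goes from 62.1 kcal/mol in electronic energy to 59.6 kcal/mol with zero-point energy: by -2.5 kcal/mol. 156 steps counted for the class: a median correction of -2.5 kcal/mol, four in five between -3.6 kcal/mol and -1.6 kcal/mol; this step's correction lies inside that range. On a further step of the class take 2.5 kcal/mol off the electronic barrier and keep a margin of 1.1 kcal/mol: that held in at least four of five counted steps. Applied here the rule yields 59.6 kcal/mol, the calculation 59.6 kcal/mol; that leaves 0.0 kcal/mol, which is inside the margin.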